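`CC(C)/[CH:3]=[S+:8]/[O-:9].NC(=O)[CH:1]=[CH2:6]`

The sulfine `CC(C)/[CH:3]=[S+:8]/[O-:9]` carries an isopropyl group on C3, and its C3, S8 and O9 are the atoms that meet the alkene. On the alkene side, C6 is a bare methylene end in both reactions. C1 bears the one group that varies: a carbamoyl group in `[CH2:6]=[CH:1]C(N)=O` and a methyl group in `[CH2:6]=[CH:1]C`. Two bonds form, C3-C1 and O9-C6, and a ring of five atoms closes. C3-S8 drops to a single bond, and C1-C6 drops to a single bond. The varied group thus sits directly on an atom of a forming bond.

The forecaster reasoned that the carbamoyl group should polarize the alkene and leave C6 electron-poor for the negative oxygen O9. The forecaster thought the group would also bring the empty orbital of the alkene closer to the filled orbital of the dipole. The forecaster argued that the methyl group would do the opposite and leave the two partners less complementary. The forecaster concluded that the carbamoyl member would have the lower barrier and that the gap between the two would be of a definite size.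

Unless something else is named, an energy here is an electronic energy at ωB97M-V/def2-TZVP on geometries from B3LYP-D3(BJ)/def2-SVP in the gas phase, and a barrier is counted from the separated molecules. The blind forecast that the carbamoyl member would have the lower barrier holds: the barrier in electronic energy above the separated molecules at ωB97M-V/def2-TZVP//B3LYP-D3(BJ)/def2-SVP in the gas phase for the carbamoyl member, 17.0 kcal/mol, is lower than that for the methyl member, 22.5 kcal/mol. On the size of the effect, the blind forecast of 3.0 kcal/mol for the gap by which the carbamoyl member would lie below the other, both barriers taken in electronic energy above the separated molecules at ωB97M-V/def2-TZVP//B3LYP-D3(BJ)/def2-SVP in the gas phase, came out 2.5 kcal/mol too small. In the calculation, the barrier in electronic energy above the separated molecules at ωB97M-V/def2-TZVP//B3LYP-D3(BJ)/def2-SVP in the gas phase of the carbamoyl member lies 5.5 kcal/mol below that of the methyl member.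

The methyl member has an exo transition state, and the carbamoyl member has an exo one, with the carbamoyl C=O s-trans to the reacting C1-C6 double bond. By bond order is meant the Wiberg bond order in the IAO basis, by charge the IAO charge, at B3LYP-D3(BJ)/def2-SVP. The atom to look at next is C1, the seat of the varied group. The charge on C1 at the transition state of the methyl member, -0.15 e, is more positive than that at the transition state of the carbamoyl member, -0.24 e. At C3, the partner of C1 in the forming bond, the charge on C3 at the transition state of the methyl member, -0.27 e, is more negative than that at the transition state of the carbamoyl member, -0.24 e. At C6, the atom that meets O9, the charge on C6 at the transition state of the carbamoyl member, -0.17 e, is more positive than that at the transition state of the methyl member, -0.20 e. For the forming bonds themselves, the two members are about the same in the mean share of their change in bond order that the two forming bonds have made and the charge on O9, all at the transition state. Within one member, C3-C1 and O9-C6 are about equally far along at the transition state of the methyl member. On how evenly the bonds change, the carbamoyl member shows a synchronicity of 0.90 at the transition state of the carbamoyl member, and the methyl member shows a synchronicity of 0.95 at the transition state of the methyl member. Along the path, the transition state is early in both members. At the end of the step, the reaction energy in electronic energy between the separate, relaxed molecules of the two sides at ωB97M-V/def2-TZVP//B3LYP-D3(BJ)/def2-SVP in the gas phase for the carbamoyl member, -36.4 kcal/mol, is lower than that for the methyl member, -35.3 kcal/mol. A final pair of barriers comes from the geometry calculation itself: the barrier in electronic energy above the separated molecules at B3LYP-D3(BJ)/def2-SVP in the gas phase for the carbamoyl member, 5.2 kcal/mol, is lower than that for the methyl member, 11.6 kcal/mol.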